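`C[C@@:5]1(C#N)[CH2:3][CH:8]=[N:7]1>>C/[C:5](C#N)=[N:7]\[CH:8]=[CH2:3]`

`C[C@@:5]1(c2ccncc2)[CH2:3][CH:8]=[N:7]1>>C/[C:5](c1ccncc1)=[N:7]\[CH:8]=[CH2:3]`

As drawn, from left to right, either reaction is a four-electron ring opening of a 1-azetine.

The core is the same in both reactions: a four-membered ring of three carbons and one nitrogen, with one carbon-nitrogen double bond inside the ring. Walking round it, C3 is a methylene joined to C5 and to C8; C8 carries one hydrogen and is double-bonded to N7; N7 is joined by a single bond to C5. C5 carries a methyl group in both molecules. The bond changes are shared as well. C3-C5 breaks, and no new bond forms between atoms that were apart. In the same step, C3-C8 rises to a double bond, N7-C5 rises to a double bond, and C8-N7 drops to a single bond. The one group changed is the second substituent on C5, an atom of the breaking bond: the cyano member has a cyano group there, attached through its carbon, and the 4-pyridyl member has a six-membered pyridine ring, attached through the carbon opposite the ring nitrogen. Each product is an open chain: a vinyl group on N7, and N7 double-bonded to C5, which keeps its methyl group and its cyano or 4-pyridyl group.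

No lower barrier is named where the two lie within 1.0 kcal/mol; all barriers here are electronic energies in the gas phase; for either member a barrier is the height above the reactant at its lowest located minimum; the energies at both levels rest on the geometries optimised at B3LYP-D3(BJ)/def2-SVP.

At B3LYP/def2-SVP the calculation gives 34.9 kcal/mol for the cyano member and 31.7 kcal/mol for the 4-pyridyl member, a gap of 3.2 kcal/mol with the 4-pyridyl member as the lower.

The barriers at B3LYP-D3(BJ)/def2-SVP are 34.7 kcal/mol for the cyano member and 31.6 kcal/mol for the 4-pyridyl member, a gap of 3.1 kcal/mol with the 4-pyridyl member as the lower.

Going from B3LYP/def2-SVP to B3LYP-D3(BJ)/def2-SVP, the barrier of the cyano member moves by -0.2 kcal/mol, that of the 4-pyridyl member by -0.1 kcal/mol; with its sign, as the 4-pyridyl member's barrier less the cyano member's, the gap reads -3.2 kcal/mol and then -3.1 kcal/mol: a move of 0.1 kcal/mol.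

Taking the counted pairs of the class together, 399 pairs of 336 reactions, 0.3 kcal/mol is the median size of a barrier's move and 0.2 kcal/mol that of a gap's; eight of ten gaps move by 0.8 kcal/mol or less; where the gap is called at B3LYP/def2-SVP, in 266 pairs, the order holds at B3LYP-D3(BJ)/def2-SVP in 254, turns in none and is too close to call in 12; this pair is among those counted.

Turning to a further pair of the class, take the gap at B3LYP/def2-SVP as the estimate of the gap at B3LYP-D3(BJ)/def2-SVP, usually to within 0.8 kcal/mol; the barriers themselves move somewhat further: 0.3 kcal/mol in the median against 0.2 kcal/mol, less than twice as far; these numbers are on the change of level alone, not on how true either level is.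

The gap of this pair moves by 0.1 kcal/mol, which lies within the 0.8 kcal/mol of eight in ten; the pair's order holds: the 4-pyridyl member has the lower barrier at B3LYP/def2-SVP and at B3LYP-D3(BJ)/def2-SVP.

How often such an estimate holds was counted on some computed cases of the class; for further cases it may hold less often.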